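In `COc1ccc([C:2]#[N+:7][O-:8])cc1.O=C[C:6](Cl)=[CH2:9]>>COc1ccc([C:2]2=[N:7][O:8][CH2:9][C@:6]2(Cl)C=O)cc1`, C2 carries a para-methoxyphenyl ring and is bonded on its other side to N7, which bears O8. C6 carries a chlorine and a formyl group, and C9 is an unsubstituted methylene end. Two bonds form, C2-C6 and O8-C9, and a ring of five atoms closes. The C6-C9 bond drops to a single bond, the C2-N7 triple bond drops to a double bond, and C6 ends up bonded to four different groups.

The step drawn here, read from left to right, is a 1,3-dipolar cycloaddition of a nitrile oxide to an alkene.

The forecaster reasoned that the formyl group and the chlorine on C6 would lower the empty orbital of the alkene. It reasoned that the para-methoxyphenyl group would raise the filled orbital of the dipole, and that this pairing would ease the barrier. The forecaster expected a cost on the other side, since bonding to a carbon that already carries both groups would bend C6 out of its plane. The forecaster argued that two new sigma bonds in place of two pi bonds would make the step exothermic. It expected the lost conjugation of the formyl group to trim that release somewhat.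

Before any figure is quoted, the terms need fixing: unless something else is named, an energy here is an electronic energy at ωB97M-V/def2-TZVP on geometries from B3LYP-D3(BJ)/def2-SVP in the gas phase and a barrier is counted from the separated molecules. The calculation arrives at a 10.2 kcal/mol barrier at ωB97M-V/def2-TZVP//B3LYP-D3(BJ)/def2-SVP in the gas phase, in electronic energy, above the separated molecules. The blind forecast of 12.0 kcal/mol for the barrier in electronic energy above the separated molecules at ωB97M-V/def2-TZVP//B3LYP-D3(BJ)/def2-SVP in the gas phase turned out 1.8 kcal/mol too high, which counts as a hit.

The two partners also form a complex, and that minimum is a starting point of its own. Counted from there, the same saddle point carries a 16.2 kcal/mol barrier at ωB97M-V/def2-TZVP//B3LYP-D3(BJ)/def2-SVP in the gas phase, in electronic energy, above the complex of the two partners. The two zeros can also be compared at the level of the geometries. Counted from the complex of the two partners the barrier in electronic energy at B3LYP-D3(BJ)/def2-SVP in the gas phase is 8.4 kcal/mol higher than counted from the separated molecules. Keep basis-set superposition in mind: with a double-zeta basis, partners that sit close use each other's basis functions, so the complex and the saddle point both come out a few kcal/mol too low relative to the separated molecules.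

A second variable is the level of theory. Keeping the structures of the saddle point and of the minima on both sides as B3LYP-D3(BJ)/def2-SVP gave them, the barrier in electronic energy above the separated molecules in the gas phase is 6.5 kcal/mol at B3LYP-D3(BJ)/def2-SVP, 9.6 kcal/mol at M06-2X/6-31G(d), 8.8 kcal/mol at PBE0-D3(BJ)/def2-TZVP, 11.4 kcal/mol at ωB97X-D/6-311+G(d,p) and 10.2 kcal/mol at ωB97M-V/def2-TZVP. Taken one at a time, going from B3LYP-D3(BJ)/def2-SVP to M06-2X/6-31G(d)//B3LYP-D3(BJ)/def2-SVP, in electronic energy in the gas phase, raises the barrier, counted from the separated molecules, by 3.1 kcal/mol. Likewise, going from B3LYP-D3(BJ)/def2-SVP to PBE0-D3(BJ)/def2-TZVP//B3LYP-D3(BJ)/def2-SVP, in electronic energy in the gas phase, raises the barrier, counted from the separated molecules, by 2.3 kcal/mol. Then, going from B3LYP-D3(BJ)/def2-SVP to ωB97X-D/6-311+G(d,p)//B3LYP-D3(BJ)/def2-SVP, in electronic energy in the gas phase, raises the barrier, counted from the separated molecules, by 4.9 kcal/mol.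

The medium comes last. For acetonitrile, the barrier, counted from the separated molecules, rises by 1.6 kcal/mol on the way from the gas phase into a conductor-like polarizable continuum model of acetonitrile, at B3LYP-D3(BJ)/def2-SVP, in electronic energy, and the barrier, counted from the separated molecules, rises by 1.4 kcal/mol on the way from the gas phase into the SMD (solvation model based on density) continuum model of acetonitrile, at B3LYP-D3(BJ)/def2-SVP, in electronic energy. For toluene, the barrier, counted from the separated molecules, moves by 0.8 kcal/mol on the way from the gas phase into a conductor-like polarizable continuum model of toluene, at B3LYP-D3(BJ)/def2-SVP, in electronic energy: the two values count as about the same. The second model of that solvent adds one further entry: the barrier, counted from the separated molecules, rises by 1.4 kcal/mol on the way from the gas phase into the SMD (solvation model based on density) continuum model of toluene, at B3LYP-D3(BJ)/def2-SVP, in electronic energy.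

The path closes with a -38.3 kcal/mol reaction energy at ωB97M-V/def2-TZVP//B3LYP-D3(BJ)/def2-SVP in the gas phase, in electronic energy, between the minima at the two ends of the path. The same path carries a -30.8 kcal/mol reaction energy at B3LYP-D3(BJ)/def2-SVP in the gas phase, in electronic energy, between the minima at the two ends of the path. The two sides as separate molecules have a -44.4 kcal/mol reaction energy at ωB97M-V/def2-TZVP//B3LYP-D3(BJ)/def2-SVP in the gas phase, in electronic energy, between the separate, relaxed molecules of the two sides. The blind forecast of -42.0 kcal/mol for the reaction energy in electronic energy between the separate, relaxed molecules of the two sides at ωB97M-V/def2-TZVP//B3LYP-D3(BJ)/def2-SVP in the gas phase turned out 2.4 kcal/mol too high.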